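The question is what barrier and what transition state belong to the cleavage of the lactone `C[C@@:7]1(C(=O)C(F)(F)F)[CH2:6][C:5](=O)[O:9]1` into `CC(=O)C(=O)C(F)(F)F` and ketene, `C=C=O`. On seeing the structures, the forecaster thought that this fragmentation of a four-membered lactone would be demanding, since the ketene would be a high-energy product. The forecaster expected the cost of bond rupture to be repaid only in part by two new pi bonds, and it concluded that the barrier would rest on that balance.

The ring is made of C5, C6, C7 and O9. C5 bears the lactone carbonyl, and C7 bears the methyl group and the trifluoroacetyl group. C6-C7 and O9-C5 break. C6-C5 rises to a double bond, and C7-O9 rises to a double bond.

The forecaster reasoned that negative character on C6 would be enolate-like and stabilized next to the lactone carbonyl. It argued that positive character on C7 would be stabilized by the lone pairs of O9, with the trifluoroacetyl group working against that charge. It thought that opening O9-C5 first would put positive charge on an acyl carbon and negative charge on an oxygen, which should be worse. The forecaster concluded that C6-C7 would be clearly the longer bond at the transition state, with O9-C5 stretched less. The forecaster reasoned that the step would be uphill with O9-C5 still largely intact at the saddle point, and it concluded that the transition state would be central.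

The saddle point has a single imaginary frequency of 537i cm-1, and the path has a single stage. In the transition state, the trifluoroacetyl carbonyl group is s-trans to the forming C7-O9 double bond. C6-C7 makes up 28% of the stretching of the two breaking bonds in the imaginary mode, and O9-C5 makes up 72% of the stretching of the two breaking bonds in the imaginary mode.

Along the path from the reactant, the calculation has C6-C7 measuring 1.56 Å at the reactant end of the path and then C6-C7 measuring 2.28 Å at the transition state. The forecast of 2.20 Å for C6-C7 is 0.08 Å shorter than the calculated value and counts as a hit. The acyl side of the ring has O9-C5 measuring 1.38 Å at the reactant end of the path and then O9-C5 measuring 1.80 Å at the transition state. The forecast of 1.90 Å for O9-C5 is 0.10 Å longer than the calculated value and counts as a hit.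

The next question is how far the bonds have changed at the saddle point. The bond orders are of Wiberg's kind, in the IAO basis and the charges are IAO charges, at B3LYP-D3(BJ)/def2-SVP. The two breaking bonds show a C6-C7 bond order of 0.33 at the transition state and an O9-C5 bond order of 0.42. The other two bonds show a C6-C5 bond order of 1.35 and a C7-O9 bond order of 1.36. C6-C7 has covered 66% of the way to its product bond order, and O9-C5 has covered 59% of the way to its product bond order. On average the two breaking bonds stand at 63% of their change in bond order. The blind forecast that the transition state would be central does not hold: this is a late transition state.

Read in pairs, the charges begin with C6 with a charge of -0.32 e at the reactant end of the path and C6 with a charge of -0.44 e at the transition state. The other end of that bond shows C7 with a charge of 0.18 e at the reactant end of the path and C7 with a charge of 0.31 e at the transition state. The ring oxygen shows O9 with a charge of -0.37 e at the reactant end of the path and O9 with a charge of -0.42 e at the transition state. The acyl carbon shows C5 with a charge of 0.53 e at the reactant end of the path and C5 with a charge of 0.48 e at the transition state.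

Energies come at the end of the answer. Energies are given in electronic energy with zero-point energy at ωB97M-V/def2-TZVP//B3LYP-D3(BJ)/def2-SVP in the gas phase, unless something else is named, and a barrier is counted from the reactant at its lowest located minimum. The overall balance of the step is a reaction energy in electronic energy with zero-point energy between the separate, relaxed molecules of the two sides at ωB97M-V/def2-TZVP//B3LYP-D3(BJ)/def2-SVP in the gas phase that comes to 25.7 kcal/mol. For a continuum medium, going from the gas phase to the SMD (solvation model based on density) continuum model of toluene at B3LYP-D3(BJ)/def2-SVP, in electronic energy, raises the barrier, counted from the reactant at its lowest located minimum, by 1.7 kcal/mol. With the polar medium, going from the gas phase to the SMD (solvation model based on density) continuum model of acetonitrile at B3LYP-D3(BJ)/def2-SVP, in electronic energy, raises the barrier, counted from the reactant at its lowest located minimum, by 3.0 kcal/mol. With the saddle point and the minima on both sides kept as optimised at B3LYP-D3(BJ)/def2-SVP, the barrier in electronic energy with zero-point energy above the reactant at its lowest located minimum in the gas phase comes to 49.3 kcal/mol at B3LYP-D3(BJ)/def2-SVP, 49.1 kcal/mol at B3LYP-D3(BJ)/6-31G(d), 56.3 kcal/mol at ωB97X-D/6-311+G(d,p), 58.7 kcal/mol at ωB97X-D/def2-SVP and 54.8 kcal/mol at ωB97M-V/def2-TZVP. The blind forecast of 45.0 kcal/mol for the barrier in electronic energy with zero-point energy above the reactant at its lowest located minimum at ωB97M-V/def2-TZVP//B3LYP-D3(BJ)/def2-SVP in the gas phase lies 9.8 kcal/mol under the calculated value.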